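`CC[C:2](=[O:5])/[CH:1]=[C:6](/C)[O:8][C:3](=O)c1cc(F)cc(F)c1`

As drawn, an ethyl group stands on C2 and a methyl group on C6, the two end carbons of a three-carbon chain whose middle atom, C1, bears one hydrogen: `CC[C:2](=[O:5])/[CH:1]=[C:6](/C)[O:8][C:3](=O)c1cc(F)cc(F)c1>>CC/[C:2]([O:5][C:3](=O)c1cc(F)cc(F)c1)=[CH:1]/[C:6](C)=[O:8]`. As drawn, from left to right, this step is a 1,5-shift of an acyl group between the two oxygens of an enol ester of a 1,3-dicarbonyl compound. In the reactant, C2 is a ketone carbon: it carries the ethyl group, is doubly bonded to O5 and is singly bonded to C1. C1 is joined to C6 by a double bond, and C6 carries the methyl group and the ester oxygen O8. O8 links C6 to C3, the carbonyl carbon of the acyl group. C3 also carries its own doubly bonded oxygen, which is outside the list of bond changes, and a phenyl group with fluorine atoms at both meta positions. The double bond as drawn has C2 and O8 on the same side, with the methyl group opposite C2. Each end of the chain thus bears one oxygen, and C3 is bonded to only one of these two oxygens. Reactant and product are isomers. One bond forms and one breaks: O5-C3 forms and O8-C3 breaks. The remaining changes lie within the chain and its two oxygens. C2-C1 rises to a double bond and C6-O8 rises to a double bond, while O5-C2 drops to a single bond and C1-C6 drops to a single bond. The ethyl group, the methyl group and the fluorinated phenyl group keep all their bonds, and C1 keeps its hydrogen. New in the product are the ester linkage at O5 and the ketone carbonyl at C6, with O5 and C6 on the same side of the double bond between C2 and C1. In this class one molecule passes through the saddle point; level, geometries and harmonic frequencies: B3LYP-D3(BJ)/def2-SVP, gas phase; both barriers count from the reactant at its lowest located minimum. Vibrations keep half a quantum each even at absolute zero: the zero-point energy; its change on the way to the saddle point goes into the barrier. 14.9 kcal/mol in electronic energy, 14.4 kcal/mol with zero-point energy: a correction of -0.5 kcal/mol. 213 reactions of the class are counted: their median correction is -0.5 kcal/mol, and four of five run from -0.9 kcal/mol to -0.3 kcal/mol. Among these reactions a correction of -0.5 kcal/mol brought the electronic barrier to the one with zero-point energy, within a margin of 0.4 kcal/mol, in at least four cases in five. Here: 14.4 kcal/mol with the median correction, 14.4 kcal/mol by the calculation: 0.0 kcal/mol apart, inside the margin.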